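I begin with what hangs on the reacting atoms in `C/[N+:3]([O-:6])=[CH:5]/c1cccc(Cl)c1.C[C:4]1=[CH:2]C1>>C[N:3]1[O:6][C@@:4]2(C)C[C@H:2]2[C@H:5]1c1cccc(Cl)c1`. N3 carries a methyl group and the formal positive charge. O6 carries the formal negative charge. C5 carries one hydrogen and a meta-chlorophenyl ring. That is the dipole side, settled. The other molecule is a three-membered carbon ring with its double bond inside the ring. C4 carries a methyl group, and C2 carries one hydrogen. Now I pair the ends. C5 goes to C2, and O6 goes to C4. Two bonds form: C5-C2 and O6-C4. C5-N3 drops to a single bond, and C2-C4 drops to a single bond. The product `CN1O[C@@]2(C)C[C@H]2[C@H]1c1cccc(Cl)c1` has a five-membered ring fused to a three-membered one. I commit to that connectivity.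

The step drawn here, read from left to right, is a 1,3-dipolar cycloaddition of a nitrone to an alkene.

The group on the reacting carbon of the ring sits under the dipole's middle atom, and the ring that holds the reacting double bond points away from that atom.

What can be foreseen from the drawing alone? The forecaster reasoned that the double bond in the small ring is high in energy. It thought that this bond pyramidalizes easily and reaches the saddle-point geometry cheaply. That should ease the climb to the saddle point. The forecaster argued that two pi bonds give way to two new single bonds, and that saturating both ring carbons gives back energy stored in the ring. The reaction should then release more energy than one with an ordinary alkene.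

Now I need a convention before I quote anything. Unless something else is named, an energy here is an electronic energy at ωB97M-V/def2-TZVP on geometries from B3LYP-D3(BJ)/def2-SVP in the gas phase and a barrier is counted from the separated molecules.

I take the bare electronic energy to begin with, and the calculation finds a barrier that comes to 9.4 kcal/mol in electronic energy above the separated molecules at ωB97M-V/def2-TZVP//B3LYP-D3(BJ)/def2-SVP in the gas phase. The blind forecast of 9.0 kcal/mol for the barrier in electronic energy above the separated molecules at ωB97M-V/def2-TZVP//B3LYP-D3(BJ)/def2-SVP in the gas phase came out 0.4 kcal/mol too low, which counts as a hit.

That is one number for the saddle point, and I can count it in other kinds of energy. Zero-point energy is the vibrational energy that a molecule keeps even in its lowest state. With that term included, I have a barrier that comes to 10.4 kcal/mol in electronic energy with zero-point energy above the separated molecules at ωB97M-V/def2-TZVP//B3LYP-D3(BJ)/def2-SVP in the gas phase. Next comes a barrier that comes to 9.8 kcal/mol in enthalpy above the separated molecules at ωB97M-V/def2-TZVP//B3LYP-D3(BJ)/def2-SVP in the gas phase. Free energy is the following entry, and here I write down a barrier that comes to 23.7 kcal/mol in free energy (harmonic, 1 atm) above the separated molecules at ωB97M-V/def2-TZVP//B3LYP-D3(BJ)/def2-SVP in the gas phase. The low modes get their own treatment, and I note a barrier that comes to 24.2 kcal/mol in free energy (low modes after Grimme, 1 atm) above the separated molecules at ωB97M-V/def2-TZVP//B3LYP-D3(BJ)/def2-SVP in the gas phase. Switching the standard state, I arrive at a barrier that comes to 21.8 kcal/mol in free energy (harmonic, 1 M) above the separated molecules at ωB97M-V/def2-TZVP//B3LYP-D3(BJ)/def2-SVP in the gas phase. That switch on the other treatment leaves me with a barrier that comes to 22.3 kcal/mol in free energy (low modes after Grimme, 1 M) above the separated molecules at ωB97M-V/def2-TZVP//B3LYP-D3(BJ)/def2-SVP in the gas phase.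

So much for the kind of energy. Now the zero of the count. So far I have started from the separated molecules. There is a second place to start. From there the calculation has a barrier that comes to 15.1 kcal/mol in electronic energy above the complex of the two partners at ωB97M-V/def2-TZVP//B3LYP-D3(BJ)/def2-SVP in the gas phase. In free energy I note a barrier that comes to 17.5 kcal/mol in free energy (harmonic, 1 M) above the complex of the two partners at ωB97M-V/def2-TZVP//B3LYP-D3(BJ)/def2-SVP in the gas phase. Counted from the complex of the two partners the barrier in electronic energy at B3LYP-D3(BJ)/def2-SVP in the gas phase is 8.4 kcal/mol higher than counted from the separated molecules. One caution: in a basis of this size each partner borrows the other's basis functions once the two are close, which lowers the complex and the transition state by a few kcal/mol against the separated molecules (basis-set superposition).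

Last, I follow the step to where it leads. The path ends with a reaction energy that comes to -47.8 kcal/mol in electronic energy between the minima at the two ends of the path at ωB97M-V/def2-TZVP//B3LYP-D3(BJ)/def2-SVP in the gas phase. The geometry method gives a reaction energy that comes to -38.2 kcal/mol in electronic energy between the minima at the two ends of the path at B3LYP-D3(BJ)/def2-SVP in the gas phase. The separated species show a reaction energy that comes to -55.6 kcal/mol in electronic energy between the separate, relaxed molecules of the two sides at ωB97M-V/def2-TZVP//B3LYP-D3(BJ)/def2-SVP in the gas phase. The blind forecast of -52.0 kcal/mol for the reaction energy in electronic energy between the separate, relaxed molecules of the two sides at ωB97M-V/def2-TZVP//B3LYP-D3(BJ)/def2-SVP in the gas phase came out 3.6 kcal/mol too high.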